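`O=C[C@@:5]1(C(F)(F)F)[CH2:8][C:2](=O)[O:7]1`

Two bonds have to break, C8-C2 and C5-O7, in `O=C[C@@:5]1(C(F)(F)F)[CH2:8][C:2](=O)[O:7]1>>O=C[C:5](C(F)(F)F)=[CH2:8].O=[C:2]=[O:7]`. As drawn, from left to right, this step is a loss of carbon dioxide from a beta-lactone ([2+2] cycloreversion to an alkene). The reactant is a beta-lactone, and its ring has four members. That ring runs from C5 through C8 to C2, then through O7 back to C5. C2 is the carbonyl carbon of the lactone: it bears a doubly bonded oxygen outside the ring, and its single bond to O7 completes the ester linkage. C8 is a methylene carbon with two hydrogens. C5 carries four different substituents, namely O7, C8, a formyl group and a trifluoromethyl group, and it is drawn with a defined configuration. The product side consists of two separate molecules. One is carbon dioxide, in which C2 is doubly bonded to O7 and to the oxygen that was the carbonyl oxygen of the lactone. The other is an alkene, with the formyl and trifluoromethyl groups on C5 and a methylene end at C8. No pair of atoms that stood apart in the reactant is joined in the products. C8-C5 rises to a double bond, and O7-C2 rises to a double bond. In the alkene, C5 has three substituents and is no stereocentre. The geometries come from B3LYP-D3(BJ)/def2-SVP and stay the same at both levels; electronic energies in the gas phase are used throughout; each reaction energy is taken between the separate, relaxed molecules of the two sides. For this step the calculation gives a reaction energy of -18.8 kcal/mol at B3LYP/def2-SVP and of -15.1 kcal/mol at B3LYP-D3(BJ)/def2-SVP: the reaction energy shifts by +3.7 kcal/mol. For this class (172 counted steps), shifts run from +3.4 kcal/mol to +4.8 kcal/mol in eight cases of ten, with a median of +4.2 kcal/mol; among those counted, this step lies inside that span. For a further step in this class, the class's rule gives its reaction energy at B3LYP-D3(BJ)/def2-SVP as the one at B3LYP/def2-SVP plus 4.2 kcal/mol, allowing 0.8 kcal/mol (how far the span above reaches from its median); what the margin covers is the shift's spread among the counted steps, not the error of either level. Worked on this step, -18.8 kcal/mol plus 4.2 kcal/mol makes -14.6 kcal/mol; the value computed at B3LYP-D3(BJ)/def2-SVP is -15.1 kcal/mol; 0.5 kcal/mol apart, inside the margin.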